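`CC(C)(C)[N+:8]([B-:3](Cl)(Cl)[CH2:4][CH:6]=[CH2:2])=[CH2:7]>>CC(C)(C)[N:8]([B:3](Cl)Cl)[CH2:7][CH2:2][CH:6]=[CH2:4]`

`N#CC[N+:8]([B-:3](Cl)(Cl)[CH2:4][CH:6]=[CH2:2])=[CH2:7]>>N#CC[N:8]([B:3](Cl)Cl)[CH2:7][CH2:2][CH:6]=[CH2:4]`

Taken from left to right as drawn, each of the two reactions is a transfer of the allyl group from boron to the imine carbon within the adduct of an allylborane with an imine, over a ring of six, giving an aminoborane.

The single change between the two structures is the group on N8: a tert-butyl group in the tert-butyl member, a cyanomethyl group in the cyanomethyl member. On the left-hand side of each reaction stands one molecule with two formal charges. B3, negative, bears two chlorine atoms and the allyl chain running from C4 through C6 to C2, and it is bonded to N8. N8, positive, is double-bonded to the methylene carbon C7, and C2 and C6 share a double bond. On the right-hand side stands one neutral molecule: N8 bears the dichloroboron unit at B3 and the chain running from C7 through C2 and C6 to the methylene end C4. The right-hand side has the new bond C2-C7, and C4-B3 is lost. C6-C4 rises to a double bond, C2-C6 drops to a single bond and N8-C7 drops to a single bond. On both sides the changed group is attached directly to N8, an atom whose bonds change: through its quaternary carbon in the tert-butyl member, through its methylene carbon in the cyanomethyl member, with the cyano group on that methylene carbon.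

Structures are not part of the comparison: reactants and products are the gas-phase ones in both media; a difference of 1.0 kcal/mol or less is too close to call; above that, the lower reaction energy is the more negative or less positive one; the four reaction energies are electronic energies, computed at B3LYP-D3(BJ)/def2-SVP; one definition serves both members: right-hand side less left-hand side, taken between the reactant and the product, each at its lowest located minimum. In the gas phase, -17.8 kcal/mol is computed as the reaction energy of the tert-butyl member, -24.8 kcal/mol as that of the cyanomethyl member; the cyanomethyl member's reaction energy is the lower of the two, by 7.0 kcal/mol. The tert-butyl member's reaction energy in a conductor-like polarizable continuum model of toluene amounts to -15.1 kcal/mol, the cyanomethyl member's to -22.3 kcal/mol: a difference of 7.2 kcal/mol, and the cyanomethyl member lies lower. The cyanomethyl member's reaction energy less the tert-butyl member's equals the energy of an exchange on paper, in which the cyanomethyl member's reaction runs forwards and the tert-butyl member's backwards. On going from the gas phase to the conductor-like model of toluene the reaction energy of the tert-butyl member shifts by +2.7 kcal/mol, the one of the cyanomethyl member by +2.5 kcal/mol; with its sign, the difference is -7.0 kcal/mol before and -7.2 kcal/mol after the change, 0.2 kcal/mol apart. In this class, where 182 pairs of 134 reactions are counted, by size, reaction energies shift by 3.0 kcal/mol in the median and differences change by 0.3 kcal/mol; eight in ten differences change by no more than 0.6 kcal/mol; for the 102 pairs that can be ranked in the gas phase, the ranking in the conductor-like model of toluene is the same in 95, reversed in none and too close to call in 7; this pair is one of the pairs counted for the class. In the case of one more pair from this class, the difference in the gas phase serves as the estimate in the conductor-like model of toluene, to within 0.6 kcal/mol eight times out of ten; in 95 of the 102 ranked pairs the lower member stays the same; single reaction energies are shifted at least twice as much, 3.0 kcal/mol against 0.3 kcal/mol in the median; whether the continuum model is right in itself, these counts do not say. For this pair the rule is off by 0.2 kcal/mol, a miss within the 0.6 kcal/mol that covers eight pairs in ten; in the gas phase as in the conductor-like model of toluene, the lower reaction energy belongs to the cyanomethyl member.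

How often such an estimate holds was counted on some computed cases of the class; for further cases it may hold less often.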